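`CC[C@@H:9](C(F)(F)F)[C:2](=O)[CH:8]=[N+:1]=[N-:6]>>CC[C@@H:9](C(F)(F)F)[CH:8]=[C:2]=O.[N:1]#[N:6]`

`CC[C@@H:9](CC(=O)OC)[C:2](=O)[CH:8]=[N+:1]=[N-:6]>>CC[C@@H:9](CC(=O)OC)[CH:8]=[C:2]=O.[N:1]#[N:6]`

Read from left to right, both reactions drawn here are of one class: each is a Wolff rearrangement.

The trifluoromethyl member and the (methoxycarbonyl)methyl member share one core: a ketone whose carbonyl carbon C2 is bonded on one side to the diazo carbon C8 and on the other to the stereocentre C9. C8 bears one hydrogen atom and the nitrogen chain of N1 and N6, with N6 at its end. In each molecule, C9 holds a hydrogen atom, an ethyl group and one further group. The bond changes are the same in both members: C9-C2 breaks, C9-C8 forms and C8-N1 breaks. C2-C8 rises to a double bond. N1 and N6 leave as one molecule of dinitrogen, joined by a triple bond. The one group that is changed sits on C9, the atom that gains a bond to C8 and loses its bond to C2. In the trifluoromethyl member, that group is a carbon bearing three fluorine atoms; in the (methoxycarbonyl)methyl member, it is a methylene carrying a methyl ester. The other product of each reaction is a ketene, its C2 still bearing the oxygen atom and its C8 bearing C9 and one hydrogen atom.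

One set of geometries, from the gas phase, serves both media; the barriers are given in electronic energy, all of them at B3LYP-D3(BJ)/def2-SVP; no lower barrier is named where the two lie within 1.0 kcal/mol; the two barriers have the same kind of zero: the reactant at its lowest located minimum. The trifluoromethyl member comes to a barrier of 44.4 kcal/mol in the gas phase, the (methoxycarbonyl)methyl member to one of 41.9 kcal/mol; the gap is 2.5 kcal/mol, and the lower barrier is the (methoxycarbonyl)methyl member's. The barriers in a conductor-like polarizable continuum model of acetonitrile are 43.7 kcal/mol for the trifluoromethyl member and 42.1 kcal/mol for the (methoxycarbonyl)methyl member; between the two lies a gap of 1.6 kcal/mol, the (methoxycarbonyl)methyl member being the lower. With the change of medium the trifluoromethyl member's barrier moves by -0.7 kcal/mol and the (methoxycarbonyl)methyl member's by +0.2 kcal/mol; the (methoxycarbonyl)methyl member's barrier less the trifluoromethyl member's makes a gap of -2.5 kcal/mol before the change and of -1.6 kcal/mol after, a move of 0.9 kcal/mol. With 65 pairs of 69 reactions of this class counted, a single barrier moves by a median of 0.5 kcal/mol, the gap of a pair by a median of 0.3 kcal/mol, signs left aside; eight of ten gaps stay within 0.7 kcal/mol; of the 24 pairs whose gap is called in the gas phase, the order in the conductor-like model of acetonitrile is the same in 19, the reverse in none and too close to call in 5; this pair is among those counted. As for a further pair of this class, what the gap is in the gas phase serves as the estimate in the conductor-like model of acetonitrile, and eight of ten stay within 0.7 kcal/mol of that; the barriers themselves move somewhat further: 0.5 kcal/mol in the median against 0.3 kcal/mol, less than twice as far; what is counted is what the change of medium does to a pair's gap, not the error of the continuum model. The gap of this pair moves by 0.9 kcal/mol, which lies beyond the 0.7 kcal/mol that covers eight cases of ten; and the order stands: the lower barrier is the (methoxycarbonyl)methyl member's in the gas phase and in the conductor-like model of acetonitrile.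

How often such an estimate holds was counted on some computed cases of the class; for further cases it may hold less often.

On the same geometries the more reliable ωB97M-V/def2-TZVP gives gas-phase barriers of 34.0 kcal/mol for the trifluoromethyl member and 31.4 kcal/mol for the (methoxycarbonyl)methyl member.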